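`CO/[C:2]([CH:1]=[O:4])=[C:5](\C)[CH3:6]`

Which groups sit on the reacting atoms as drawn? C2 carries a methoxy group and the aldehyde carbon C1, whose oxygen is O4. C2 is double-bonded to C5, and C5 carries two methyl groups; one of them is C6, which bears H6.

The reaction as drawn is `CO/[C:2]([CH:1]=[O:4])=[C:5](\C)[CH3:6]>>CO/[C:2](=[CH:1]/[OH:4])[C:5](C)=[CH2:6]`.

The step drawn here, read from left to right, is a [1,5] sigmatropic shift of hydrogen from a methyl group, cis to the carbonyl group, to the oxygen of an enone or enal, giving a dienol.

What stands on each side? The reactant `CO[C:2]([CH:1]=[O:4])=[C:5](C)[CH3:6]` is an enal with a single carbon-carbon double bond. The product `[CH2:6]=[C:5](C)/[C:2](=[CH:1]\[OH:4])OC` is a dienol: C6 is now a methylene end, and O4 is a hydroxyl oxygen on C1.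

Which bonds are new and which are gone? H6 passes from C6 to O4: H6-O4 forms and H6-C6 breaks.

What becomes of the bonds between? C6-C5 rises to a double bond, and C2-C1 rises to a double bond. C5-C2 drops to a single bond, and C1-O4 drops to a single bond.

The comparison is of electronic energies in the gas phase; reaction energies are differences between the reactant and the product, each at its lowest located minimum; both levels are run on one set of geometries, from B3LYP-D3(BJ)/def2-SVP.

At M06-2X/def2-TZVP this step's reaction energy is 8.7 kcal/mol; at ωB97M-V/def2-TZVP it is 10.7 kcal/mol: a shift of +2.0 kcal/mol.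

Within the class, over 153 counted steps, the shift has its median at +1.8 kcal/mol; +1.5 kcal/mol to +2.0 kcal/mol holds eight of ten; this step, one of those counted, lies at the upper end of that span.

With a further step of this class in hand, the reaction energy at ωB97M-V/def2-TZVP is estimated as the one at M06-2X/def2-TZVP plus 1.8 kcal/mol, with a margin of 0.3 kcal/mol, as far as that span reaches from the median; such a margin covers the move from one level to the other and says nothing of the error left at the second.

Worked on this step, 8.7 kcal/mol plus 1.8 kcal/mol makes 10.5 kcal/mol; the calculation at ωB97M-V/def2-TZVP has 10.7 kcal/mol; the two values lie 0.2 kcal/mol apart, inside the margin.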